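When a ring closes from two small molecules, which of its two new bonds gets there first?

The step on the page is `CC[CH:5]=[N+:1]=[N-:9].CC[CH:7]=[S:3]>>CC[C@@H:5]1[N:1]=[N:9][C@H:7](CC)[S:3]1`. The step drawn here, read from left to right, is a 1,3-dipolar cycloaddition of a diazo compound to a thiocarbonyl group. Partner A is `CC[CH:5]=[N+:1]=[N-:9]`, which bears N1, C5 and N9, and partner B is `CC[CH:7]=[S:3]`, which bears S3 and C7.

Start with what the drawing gives away. C5 and C7 each carry an ethyl group and one hydrogen, and these are the only groups on the reacting atoms. Two bonds form, C5-S3 and N9-C7, and they close a five-membered ring of C5, N1, N9, C7 and S3 in `CC[C@@H:5]1[N:1]=[N:9][C@H:7](CC)[S:3]1`. S3 ends up between the two carbons, and the two nitrogens stand side by side across the ring from it. S3-C7 drops to a single bond, and C5-N1 drops to a single bond as well. N1-N9 is drawn as a double bond on both sides.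

That leaves the open questions. How long are the new contacts at the top of the path, and does one of them run ahead of the other? How much of the old bonding is still there at that point?

The optimised structure has C5-S3 at 2.50 Å and N9-C7 at 2.29 Å at the transition state. The finished ring has C5-S3 measuring 1.85 Å at the product end of the path and N9-C7 measuring 1.47 Å.

Lengths of two different kinds of bond are hard to compare by eye, so bond orders are the next thing to look at. By bond order is meant the Wiberg bond order in the IAO basis, by charge the IAO charge, at B3LYP-D3(BJ)/def2-SVP. In the calculation, C5-S3 has covered 28% of the way to its product bond order at the transition state, and N9-C7 has covered 26% of the way to its product bond order. C5-S3 and N9-C7 are about equally far along at the transition state, and along the path C5-S3 and N9-C7 change together. Along the path the bonds change in one stage.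

As for the bonds already present in the two molecules, the same structure carries a C5-N1 bond order of 1.35 at the transition state, an S3-C7 bond order of 1.59 and an N1-N9 bond order of 2.27. The transition state is early.

Next comes the cost of reaching this point. Unless something else is named, barriers are counted from the complex of the two partners and given in electronic energy, in the gas phase, at PBE0-D3(BJ)/def2-TZVP//B3LYP-D3(BJ)/def2-SVP.

Which partner gives electrons on the way up? Partner A has given up 0.18 e of charge at the transition state, and partner B has taken up 0.18 e of charge at the transition state. The frontier orbitals point the same way: the gap from the HOMO of partner A to the LUMO of partner B at B3LYP-D3(BJ)/def2-SVP, 3.6 eV, is smaller than the gap from the HOMO of partner B to the LUMO of partner A at B3LYP-D3(BJ)/def2-SVP, 4.8 eV.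

What does it take to bend each partner into shape? The electronic distortion energy of partner A at B3LYP-D3(BJ)/def2-SVP in the gas phase, 11.4 kcal/mol, is larger than that of partner B, 4.2 kcal/mol. Once bent, the two meet with an electronic interaction energy of -18.6 kcal/mol between the two distorted partners at the transition state at B3LYP-D3(BJ)/def2-SVP in the gas phase.

How high is the climb, then? The calculation comes out with a barrier of 2.6 kcal/mol at PBE0-D3(BJ)/def2-TZVP//B3LYP-D3(BJ)/def2-SVP in the gas phase, in electronic energy, above the complex of the two partners.

And where does the step end? The ring closes with a reaction energy of -37.0 kcal/mol at PBE0-D3(BJ)/def2-TZVP//B3LYP-D3(BJ)/def2-SVP in the gas phase, in electronic energy, between the minima at the two ends of the path.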